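The bonds at stake are labelled in `c1ccc([N+:9](=[NH:2])[NH-:6])cc1.C[C:3]#[C:1]C>>C[C:3]1=[C:1](C)[NH:6][N:9](c2ccccc2)[NH:2]1`: N2-C3 and N6-C1 have to be made, and none has to be broken outright. As drawn, from left to right, this step is a 1,3-dipolar cycloaddition of an azimine to an alkyne. The azimine `[NH:2]=[N+:9]([NH-:6])c1ccccc1` is a chain of three nitrogen atoms, N2, N9 and N6. The middle atom N9 carries the phenyl group and the formal positive charge. N2 is one end of the chain: it bears one hydrogen and is joined to N9 by a double bond. N6 is the other end: it also bears one hydrogen, is joined to N9 by a single bond and carries the formal negative charge. The alkyne `C[C:3]#[C:1]C` has its triple bond between C3 and C1, and each of these two carbons bears one methyl group. N2 is the end of the chain that meets C3, and N6 is the end that meets C1. N2-N9 drops to a single bond. C3-C1 goes from a triple bond to a double bond. N9-N6 is drawn single on both sides of the arrow. At the transition state the reacting atoms N2, N9, N6, C1 and C3 form a ring of five atoms. The phenyl ring on N9 and the two methyl groups stand outside the reacting atoms, and no bond of theirs changes. The product `C[C:3]1=[C:1](C)[NH:6][N:9](c2ccccc2)[NH:2]1` is neutral, with no formal charges, and has a new five-membered ring of three nitrogen atoms and two carbon atoms. In it N9 bears the phenyl group, N2 and N6 each bear one hydrogen, and C3 and C1, each with its methyl group, share the double bond. Barriers from the separated molecules, in electronic energy, in the gas phase, on geometries optimised at B3LYP-D3(BJ)/def2-SVP. -1.0 kcal/mol: by so much this step's barrier moves from M06-2X/def2-TZVP, 24.4 kcal/mol, to ωB97M-V/def2-TZVP, 23.4 kcal/mol. Its class, 255 steps computed alike, has a median of -0.9 kcal/mol for that change, with eight of ten from -1.7 kcal/mol to -0.2 kcal/mol: this step lies inside that span. The barrier at M06-2X/def2-TZVP with the class's median added came within 0.8 kcal/mol of the barrier at ωB97M-V/def2-TZVP in eight of ten or more of these steps: allow for as much on a next step of the class. Tried on this step: 23.5 kcal/mol expected, 23.4 kcal/mol found at ωB97M-V/def2-TZVP: off by 0.1 kcal/mol, inside the allowance.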